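Look first at what sits on the reacting atoms. The alkene is `COC(=O)[C:3](Cl)=[CH2:9]`. C3 carries a chlorine and a methyl ester group, while C9 is a plain methylene end. The oxidant is `FC(F)(F)[C:8](=[O:4])[O:2][OH:10]`. Its carbonyl carbon C8 bears a trifluoromethyl group, and the chain runs from C8 through O2 to O10, which holds H10. The products are the epoxide `COC(=O)[C@@:3]1(Cl)[CH2:9][O:10]1` and the acid `FC(F)(F)[C:8]([OH:4])=[O:2]`.

Which bonds have to change? O10 ends up in a three-membered ring, so C9-O10 forms and C3-O10 forms. The peroxide bond O10-O2 breaks. The proton moves across: O10-H10 breaks and H10-O4 forms. In the transition state, the ester carbonyl group is s-cis to the reacting C3-C9 double bond.

What would you say from the structures alone? A forecaster who saw no number reasoned that the folded peracid would let the proton shift and the oxygen-oxygen cleavage happen in a single event, so it expected one stage with no intermediate. The forecaster thought that the chlorine and the ester group should make the alkene a poorer partner for oxygen transfer. It reasoned that the trifluoromethyl group would make the peracid a stronger one, and it expected the two effects to cancel in part, leaving a barrier in the middle range for this kind of transfer. For the proton, the forecaster pictured one motion of H10 from O10 to O4, so the loss of the old bond and the making of the new one should go in step. With a somewhat deactivated alkene, it expected the transition state near the middle of the path.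

Now walk the path yourself. Two conventions before any number. For the energies, the level is B3LYP-D3(BJ)/def2-SVP in the gas phase and the energies are given in electronic energy, unless something else is named; a barrier is counted from the complex of the two partners. For the bonds, by bond order is meant the Wiberg bond order in the IAO basis.

Stop at a point on the way up and look at three places: the two carbon-oxygen contacts, the peroxide bond, and the proton. There, at 24% of the stretch of the path in which the bonds change the electronic energy at B3LYP-D3(BJ)/def2-SVP in the gas phase is 25.4 kcal/mol above the complex of the two partners, with C9-O10 at 1.95 Å (bond order 0.35), C3-O10 at 2.34 Å (0.16), H10-O4 at 1.75 Å (0.11), O10-H10 at 1.00 Å (0.75), O10-O2 at 1.77 Å (0.58).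

Where is the top? In the calculation the transition state lies at 28% of the stretch of the path in which the bonds change. On that location: the blind forecast that the transition state would be central does not hold: judged by how far the bond changes have come, the transition state is early.

How high is it? The path's own summit corresponds to a barrier of 25.6 kcal/mol in electronic energy above the complex of the two partners at B3LYP-D3(BJ)/def2-SVP in the gas phase. A second level on the same geometry yields a barrier of 33.2 kcal/mol in electronic energy above the complex of the two partners at ωB97M-V/def2-TZVP//B3LYP-D3(BJ)/def2-SVP in the gas phase. As for the height, the blind forecast of 18.0 kcal/mol for the barrier in electronic energy above the complex of the two partners at B3LYP-D3(BJ)/def2-SVP in the gas phase came out 7.6 kcal/mol too low.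

Next, watch the two carbons. Do they receive O10 alike? The computed sequence says that along the path C3-O10 lags behind C9-O10. And the peroxide bond against the proton? Here along the path O10-O2 changes before O10-H10.

Go on past the summit and look at H10, which now has to choose between its two oxygens. Keep an eye on C3-O10 as well. You find that at 76% of the stretch of the path in which the bonds change the electronic energy at B3LYP-D3(BJ)/def2-SVP in the gas phase is 0.0 kcal/mol above the complex of the two partners, with C9-O10 at 1.43 Å (bond order 0.92), C3-O10 at 1.86 Å (0.60), H10-O4 at 1.27 Å (0.47), O10-H10 at 1.29 Å (0.38), O10-O2 at 2.30 Å (0.06).

What about the two halves of the proton shift? The blind forecast that the two bonds would change together along the path holds: along the path H10-O4 and O10-H10 change together.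

One question is left, the number of stages. The forecast that the path would run in one stage holds: the path runs in one stage.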